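`C/[CH:2]=[CH:6]/[C:1](N)=[O:3]`

Student: What does it do to the barrier of this ring closure if the methyl group on C2 is swapped for a hydroxy group?

Tutor: Begin with the drawn structures. The methyl member starts from `C/C=C/C(N)=O`, the hydroxy member from `NC(=O)/C=C/O`. Written out with labels, the methyl case is `C/[CH:2]=[CH:6]/[C:1](N)=[O:3]>>C[C@H:2]1[O:3][C:1](N)=[CH:6]1`. In both chains C2 is doubly bonded to C6. C6 is joined to the amide carbon C1, and C1 carries the carbonyl oxygen O3 and an amino group. The chain curls until C2-O3 forms. C2-C6 drops to a single bond, C1-C6 rises to a double bond, and C1-O3 drops to a single bond. The product is a ring of four atoms with one oxygen in it. The group that varies sits on C2 itself, an atom that gains a bond, and nothing else is altered.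

What would one expect from this alone? The forecaster reasoned that the lone pair of the hydroxy oxygen would feed through the alkene into the amide carbonyl and stabilise the open chain. It reasoned that this conjugation would be given up on the way to the ring, so that the starting point would sit further from the saddle point. The forecaster thought that the methyl group would offer only weak donation and would leave less to give up. It argued that support from the hydroxy group for positive character at C2 should make up only part of the cost. The forecaster expected the methyl member to have the lower barrier, by a moderate margin.

A word on conventions before any energy: unless something else is named, an energy here is an electronic energy at ωB97M-V/def2-TZVP on geometries from B3LYP-D3(BJ)/def2-SVP in the gas phase, and a barrier is counted from the minimum at the reactant end of the path. On the order of the two barriers, the blind forecast that the methyl member would have the lower barrier does not hold: the barrier in electronic energy above the minimum at the reactant end of the path at ωB97M-V/def2-TZVP//B3LYP-D3(BJ)/def2-SVP in the gas phase for the hydroxy member, 43.0 kcal/mol, is lower than that for the methyl member, 56.2 kcal/mol. Set side by side, the barrier in electronic energy above the minimum at the reactant end of the path at ωB97M-V/def2-TZVP//B3LYP-D3(BJ)/def2-SVP in the gas phase of the hydroxy member lies 13.2 kcal/mol below that of the methyl member. The blind forecast of 3.0 kcal/mol for the gap by which the methyl member would lie below the other, both barriers taken in electronic energy above the minimum at the reactant end of the path at ωB97M-V/def2-TZVP//B3LYP-D3(BJ)/def2-SVP in the gas phase, came out 16.2 kcal/mol too large.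

Now look at the two saddle points, where the reacting atoms form a ring of four atoms. For what comes next, bond orders are Wiberg bond orders in the IAO basis, at B3LYP-D3(BJ)/def2-SVP. The bond to ask about is C2-O3, with the varied group on one of its ends, and the calculation finds that the two members are about the same in the C2-O3 distance and the share of its change in bond order that C2-O3 has made, all at the transition state. As to the place along the path, the transition state is central in both members. Where does each step end? At the product side, the reaction energy in electronic energy between the minima at the two ends of the path at ωB97M-V/def2-TZVP//B3LYP-D3(BJ)/def2-SVP in the gas phase for the methyl member, 36.3 kcal/mol, is higher than that for the hydroxy member, 33.4 kcal/mol.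

Finally, the same two barriers at the level of the geometries. The methyl member has a barrier for the methyl member of 57.7 kcal/mol in electronic energy above the minimum at the reactant end of the path at B3LYP-D3(BJ)/def2-SVP in the gas phase. The hydroxy member has a barrier for the hydroxy member of 44.9 kcal/mol in electronic energy above the minimum at the reactant end of the path at B3LYP-D3(BJ)/def2-SVP in the gas phase.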